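`[OH+]=C([C:1](Cl)=[CH2:6])/[CH:7]=[CH:9]/C(F)(F)F`

How far along its path does the saddle point of this step lie, how does that place go with the reaction energy, and does the step go with its class?

A chlorine atom sits on C1 and a trifluoromethyl group sits on C9 in the step `[OH+]=C([C:1](Cl)=[CH2:6])/[CH:7]=[CH:9]/C(F)(F)F>>OC1=[CH:7][C@H:9](C(F)(F)F)[CH2:6][C+:1]1Cl`. As drawn, from left to right, this step is a Nazarov cyclisation.

The reactant `[CH2:6]=[C:1](Cl)C(=[OH+])/[CH:7]=[CH:9]/C(F)(F)F` is an open-chain cation. Its central carbon carries no label and is doubly bonded to an oxygen atom, which bears a hydrogen and the formal positive charge. Two arms leave this central carbon. One arm begins at C1, which holds the chlorine atom and is doubly bonded to C6, a methylene end with two hydrogens. The other arm begins at C7, which holds one hydrogen and is doubly bonded to C9. C9 holds one hydrogen and the trifluoromethyl group. The two ends of the chain are therefore C6 and C9, and these are the atoms that meet.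

One new bond appears in this step: C6-C9 forms. Nothing breaks outright. C6-C1 drops to a single bond. C7-C9 drops to a single bond.

The product `OC1=[CH:7][C@H:9](C(F)(F)F)[CH2:6][C+:1]1Cl` is a cyclic cation. Its ring has five members, all of them carbon. Going round the ring from the central carbon, one meets C7, C9, C6 and C1, and then the central carbon again. The central carbon now holds a hydroxyl group, and the double bond of the ring is drawn between that carbon and C7. The formal positive charge is drawn on C1, which keeps its chlorine atom and stands between C6 and the central carbon. C6 is now a methylene group in the ring, joined to C1 and C9. C9 keeps its hydrogen and its trifluoromethyl group and is drawn as a stereocentre. Around the new bond, then, one end bears the trifluoromethyl group and the other end bears two hydrogens, with the chlorine-bearing C1 next to it.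

How far a bond has come means the share that it has made of its change in Wiberg bond order between the path's two ends; energies are electronic, at B3LYP-D3(BJ)/def2-SVP, in the gas phase, counted from the minimum at the reactant end of the path. The barrier comes to 13.5 kcal/mol, the reaction energy to -17.9 kcal/mol. At the saddle point C6-C9 measures 2.21 Å (bond order 0.38). The forming bond has come 36% of its way at the saddle point; the 48 steps of its class computed alike show a median of 43%, eight of ten between 32% and 51%: this step lies inside that span. Halved at the median of their reaction energies, -4.2 kcal/mol, these steps show a median of 36% at the saddle points of the half with the lower reaction energies and of 48% in the other half: in this class the bonds have come less far at the saddle points of the steps with the lower reaction energies; this step is of the half with the lower reaction energies. Three classes, computed alike and ordered by their median reaction energies, each with that median and, behind it, the median of how far the bonds have come at its saddle points: 168 steps of the kind a 1,3-dipolar cycloaddition of a nitrile ylide to an alkene: -61.8 kcal/mol, 23%; 39 steps of the kind a 1,3-dipolar cycloaddition of a nitrone to an imine: -12.6 kcal/mol, 44%; this step's own class, 48 steps: -4.2 kcal/mol, 43%. Eight of ten or more of the steps of this step's class keep within 11 points of its median; allow for as much on a next step of the class; less far the lower that next step's reaction energy. At the more reliable ωB97M-V/def2-TZVP the median reaction energy for the 1,3-dipolar cycloaddition of a nitrile ylide to an alkene would be about -70 kcal/mol in place of -61.8 kcal/mol.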